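Begin at the reactant end of the path, before any bond has started to change, with the reaction as drawn: `c1cc([C@H:8]([CH:1]=[CH2:5])[O:6][C:9]#[N:7])co1>>c1cc(/[CH:8]=[CH:1]/[CH2:5][N:7]=[C:9]=[O:6])co1`. The step drawn here, read from left to right, is a [3,3]-sigmatropic rearrangement of an allylic cyanate or thiocyanate to an isocyanate or isothiocyanate. The reactant, `[CH2:5]=[CH:1][C@H:8]([O:6][C:9]#[N:7])c1ccoc1`, is an allylic cyanate. Its central atom is C8, a stereocentre as drawn, and four different partners sit on it: one hydrogen, the furan ring, the cyanate oxygen O6 and the vinyl carbon C1. The furan ring has five atoms, and it is joined to C8 through a ring carbon that is one atom removed from the ring oxygen. The vinyl group is C1 and C5: C1 bears one hydrogen, and C5 is a methylene end. The cyanate group runs from O6 through C9 to N7, with C9 bonded to N7 by a triple bond and N7 a terminal atom with no substituent.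

The product, `[O:6]=[C:9]=[N:7][CH2:5]/[CH:1]=[CH:8]/c1ccoc1`, is an isocyanate. Read from the labels, the atoms of the reacting unit change partners in the same step. N7-C5 forms, and this is the one new bond. O6-C8 breaks, and this is the one bond lost. Four further bonds change their order. C9-O6 rises to a double bond, and N7-C9 drops to a double bond, which turns the cyano group into the isocyanate group. C8-C1 rises to a double bond, and C1-C5 drops to a single bond, which moves the alkene of the allyl unit from one end to the other.

In the product, C5 is a methylene group between C1 and N7. C8 keeps its hydrogen and the furan ring, and it is no longer a stereocentre. The new alkene C8-C1 is drawn trans, with the furan ring on C8 and the methylene group on C1. The furan ring takes part in none of the bond changes. At the saddle point the reacting atoms C8, C1, C5, N7, C9 and O6 form a ring of six atoms. At B3LYP-D3(BJ)/def2-SVP in the gas phase: electronic energies, counted from the minimum at the reactant end of the path; a bond's progress is the share made of its change in Wiberg bond order between the path's two ends. The step has a barrier of 8.7 kcal/mol and a reaction energy of -33.9 kcal/mol. The saddle point has N7-C5 at 2.68 Å (bond order 0.10) and O6-C8 at 2.01 Å (bond order 0.35). At the saddle point the two forming and breaking bonds have come 34% of their way on the mean; its class, 162 steps computed alike, has a median of 38%, with eight of ten from 34% to 41%: this step lies at the lower edge of that span, within a point of its end. Up to a reaction energy of -29.8 kcal/mol, their median, these steps make up the more downhill half, with saddle points at a median of 36%; the other half at 40%: in this class the bonds have come less far at the saddle points of the more downhill steps; this step is of the more downhill half. Its class beside two others computed alike, in the order of their median reaction energies; each gives that median and the median of how far the bonds have come at the saddle points: a 1,3-dipolar cycloaddition of an azimine to an alkyne, 158 steps: -51.5 kcal/mol, 30%; this step's class, 162 steps: -29.8 kcal/mol, 38%; a four-electron ring opening of a 1-azetine, 284 steps: -6.2 kcal/mol, 46%. On a next step of this step's class allow for 4 points to either side of the class's median: eight of ten or more of its steps lie within that; less far the more downhill that next step is. For steps of this kind the more reliable ωB97M-V/def2-TZVP puts the reaction energy about 6 kcal/mol higher than B3LYP-D3(BJ)/def2-SVP does, which would make it about -28 kcal/mol for this step. ωB97M-V/def2-TZVP also gives this step a barrier of 14.7 kcal/mol. At ωB97M-V/def2-TZVP the median reaction energy for this step's class would be about -24 kcal/mol in place of -29.8 kcal/mol.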